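Here is the step on the board today, and keep your eye on sulfur: `C[C:9]1=[CH:2][C:7](C)(C)[S:5][CH:6]=[CH:1]1>>C/[C:9]([CH:2]=[C:7](C)C)=[CH:1]/[CH:6]=[S:5]`. The forecaster thought about the open chain: it would carry a weak, reactive carbon-sulfur double bond. So the opening should be uphill in energy overall.

The step drawn here, read from left to right, is a six-electron ring opening of a 2H-thiopyran, in which the bond from sulfur to the saturated ring carbon breaks, to an open-chain thiocarbonyl compound with a cis middle double bond.

Now read the ring with me, the way you would with a pencil and no computer. Starting at S5 you walk through C6, C1, C9 and C2 to C7, then back to S5: six ring atoms. C6 and C1 share one double bond, C9 and C2 the other. C7 carries two methyl groups, C9 carries one. What has to change in the drawing? S5-C7 breaks. S5-C6, C7-C2 and C9-C1 each rise to a double bond, while C2-C9 and C1-C6 each drop to a single bond.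

Now take up the forecast again. What should an uphill step do to the saddle point? It should give a transition state that resembles the product, so the forecaster expected a late one. And the breaking bond? The forecaster reasoned that the long, soft bond S5-C7 would stretch well past a normal single bond at that point. How high should the climb be? The forecaster argued that a weak bond and cyclic delocalization would hold the barrier down. The uphill energy should push it back up again.

Now open the calculation and take the geometry. The saddle point on this path carries a single imaginary frequency of 263i cm-1. How long is the breaking bond there? The optimised structures have S5-C7 measuring 1.87 Å at the reactant end of the path and S5-C7 measuring 2.62 Å at the transition state. The forecast of 2.35 Å for S5-C7 was 0.27 Å too short.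

Next, the bonds. By bond order is meant the Wiberg bond order in the IAO basis, by charge the IAO charge, at B3LYP-D3(BJ)/def2-SVP. How far have they come at the saddle point? Along the path the bonds change in one stage. For the bond that breaks you read an S5-C7 bond order of 0.29 at the transition state. S5-C7 stands at 72% of its change in bond order. Around the ring you find an S5-C6 bond order of 1.54 and a C7-C2 bond order of 1.47. The other ring bonds show a C9-C1 bond order of 1.40, a C2-C9 bond order of 1.33 and a C1-C6 bond order of 1.39. The blind forecast that the transition state would be late holds: the transition state is late.

What about the two atoms of the breaking bond? Sulfur has a charge of 0.16 e on S5 at the reactant end of the path beside a charge of -0.08 e on S5 at the transition state. Its partner has a charge of -0.01 e on C7 at the reactant end of the path beside a charge of 0.13 e on C7 at the transition state.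

Now the energy. What follows is electronic energy at ωB97X-D/def2-SVP on geometries from B3LYP-D3(BJ)/def2-SVP in the gas phase wherever nothing else is named, with each barrier counted from the minimum at the reactant end of the path. The opening comes with a reaction energy of 20.7 kcal/mol in electronic energy between the minima at the two ends of the path at ωB97X-D/def2-SVP//B3LYP-D3(BJ)/def2-SVP in the gas phase. Does a continuum around the molecule shift anything? Going from the gas phase to the SMD (solvation model based on density) continuum model of acetonitrile at B3LYP-D3(BJ)/def2-SVP, in electronic energy, moves the barrier, counted from the reactant at its lowest located minimum, by 0.7 kcal/mol, which counts as about the same. Going from the gas phase to the SMD (solvation model based on density) continuum model of toluene at B3LYP-D3(BJ)/def2-SVP, in electronic energy, moves the barrier, counted from the reactant at its lowest located minimum, by 0.4 kcal/mol, which counts as about the same. And the barrier itself, how high is it? With the saddle point and the minima on both sides kept as optimised at B3LYP-D3(BJ)/def2-SVP, the barrier in electronic energy above the minimum at the reactant end of the path in the gas phase comes to 22.6 kcal/mol at B3LYP-D3(BJ)/def2-SVP, 21.7 kcal/mol at B3LYP-D3(BJ)/6-31G(d), 26.5 kcal/mol at PBE0-D3(BJ)/def2-SVP, 30.6 kcal/mol at ωB97M-V/def2-TZVP and 28.6 kcal/mol at ωB97X-D/def2-SVP. The blind forecast of 32.0 kcal/mol for the barrier in electronic energy above the minimum at the reactant end of the path at ωB97X-D/def2-SVP//B3LYP-D3(BJ)/def2-SVP in the gas phase was 3.4 kcal/mol too high.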